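On seeing `C[C:3]#[N+:8][CH2-:1].C[C:6](C1CCC1)=[CH2:5]>>C[C:3]1=[N:8][CH2:1][C@@:6](C)(C2CCC2)[CH2:5]1`, the forecaster thought at once of a linear three-atom dipole. The step drawn here, read from left to right, is a 1,3-dipolar cycloaddition of a nitrile ylide to an alkene. Partner A is `[CH2-:1][N+:8]#[C:3]C`, which bears C1, C3 and N8, and partner B is `[CH2:5]=[C:6](C)C1CCC1`, which bears C5 and C6. In partner A, C1 is the formally negative carbon and N8 carries the formal positive charge, and C3, on the far side of N8, bears a methyl group. In partner B, C6 carries a methyl group and a cyclobutyl group, while C5 is an unsubstituted methylene end. Two bonds form, C3-C5 and C1-C6, and they close a five-membered ring that contains N8. In the product, C3 and N8 are joined by a double bond, and C6 is a quaternary centre.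

The forecaster reasoned that C1 would be the nucleophilic end of the dipole and C3 its electrophilic end, but was probably mistaken, as the nucleophilic end of a simple nitrile ylide is usually the nitrile carbon, here C3. It reasoned that the methyl and cyclobutyl groups on C6 would hold C1-C6 back at the quaternary centre being formed. C3-C5 should be the shorter of the two forming bonds at the transition state, and C1-C6 should stay stretched. The forecaster judged the step strongly exothermic, with two sigma bonds and a ring gained for one pi bond and a carbon-nitrogen pi component. It concluded that the transition state should sit early, with both forming bonds still long relative to their final lengths. The forecaster expected the intrinsic reactivity of the nitrile ylide to keep the barrier down. It expected the load at C6 and the lack of electronic activation in the alkene to add to that barrier.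

For the calculation, the level is ωB97X-D/def2-TZVP//B3LYP-D3(BJ)/def2-SVP in the gas phase, the energies are given in electronic energy and a barrier is counted from the complex of the two partners, unless something else is named. Partner A has the HOMO of partner A at -5.3 eV at B3LYP-D3(BJ)/def2-SVP and the LUMO of partner A at -0.1 eV at B3LYP-D3(BJ)/def2-SVP. Partner B, with its two carbon substituents on C6, has the HOMO of partner B at -6.6 eV at B3LYP-D3(BJ)/def2-SVP and the LUMO of partner B at 0.5 eV at B3LYP-D3(BJ)/def2-SVP. The gap from the HOMO of partner B to the LUMO of partner A at B3LYP-D3(BJ)/def2-SVP, 6.5 eV, is larger than the gap from the HOMO of partner A to the LUMO of partner B at B3LYP-D3(BJ)/def2-SVP, 5.8 eV.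

Attention now moves to the saddle point and to the bond that closes at the methylene end. The optimised structure has C3-C5 at 2.41 Å at the transition state. The forecast of 2.20 Å for C3-C5 was 0.21 Å too short. The other forming bond joins C1 to the substituted carbon. The same structure has C1-C6 at 2.53 Å. The forecast of 2.55 Å for C1-C6 was 0.02 Å too long, which counts as a hit. The completed ring supplies the yardstick for both distances, with C3-C5 at 1.52 Å at the product end of the path and C1-C6 at 1.56 Å.

How far have the two bonds come at the saddle point? Bond orders are Wiberg bond orders in the IAO basis and charges are IAO charges, at B3LYP-D3(BJ)/def2-SVP. The bond order of C3-C5 at the transition state, 0.24, and that of C1-C6, 0.22, are about the same. C3-C5 has covered 24% of the way to its product bond order at the transition state, and C1-C6 has covered 23% of the way to its product bond order. The two forming bonds have made 24% of their change in bond order on average. The blind forecast that the transition state would be early holds: the transition state is early. At the transition state, C3-C5 and C1-C6 are about equally far along. Two bonds inside the partners also belong to this account, and the saddle point has C5-C6 with a bond order of 1.65 at the transition state and C1-N8 with a bond order of 1.43. The path has a single stage, and along the path C3-C5 and C1-C6 change together.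

The energies of the path remain. The step as a whole comes with a reaction energy of -70.9 kcal/mol in electronic energy between the minima at the two ends of the path at ωB97X-D/def2-TZVP//B3LYP-D3(BJ)/def2-SVP in the gas phase. The climb to the saddle point comes out as a barrier of 14.7 kcal/mol in electronic energy above the complex of the two partners at ωB97X-D/def2-TZVP//B3LYP-D3(BJ)/def2-SVP in the gas phase. The blind forecast of 14.0 kcal/mol for the barrier in electronic energy above the complex of the two partners at ωB97X-D/def2-TZVP//B3LYP-D3(BJ)/def2-SVP in the gas phase was 0.7 kcal/mol too low, which counts as a hit.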